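`O=[C:1]=[C:7](Cl)Cl.CC(=O)OC[C:6]#[C:4]C`

Two chlorine atoms sit on C7 of the ketene, and C7 is double-bonded to C1, which carries the oxygen. In the alkyne, C4 bears a methyl group, while C6 bears a methylene group that leads through an oxygen atom to an acetate ester. The reaction as drawn is `O=[C:1]=[C:7](Cl)Cl.CC(=O)OC[C:6]#[C:4]C>>CC(=O)OC[C:6]1=[C:4](C)[C:7](Cl)(Cl)[C:1]1=O`. The step drawn here, read from left to right, is a [2+2] cycloaddition of a ketene with an alkyne to a cyclobutenone.

The drawing fixes the bookkeeping. Two bonds form, C7-C4 and C1-C6. C7-C1 drops to a single bond, and the triple bond C6-C4 ends up as the ring's double bond. The drawing says nothing about energy, and this case raises questions that deserve care. How high does the saddle point between these two ends lie? From which starting point is that height counted: the two molecules far apart, or the two molecules already gathered in a complex? And what becomes of the figure when the structures stay fixed and only the level of theory changes?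

A convention has to come before any energy: unless something else is named, an energy here is an electronic energy at ωB97M-V/def2-TZVP on geometries from B3LYP-D3(BJ)/def2-SVP in the gas phase and a barrier is counted from the separated molecules. On that convention, the calculation arrives at a 12.0 kcal/mol barrier above the separated molecules, in electronic energy at ωB97M-V/def2-TZVP//B3LYP-D3(BJ)/def2-SVP in the gas phase.

The same saddle point carries an 18.5 kcal/mol barrier above the complex of the two partners, in electronic energy at ωB97M-V/def2-TZVP//B3LYP-D3(BJ)/def2-SVP in the gas phase.

How far apart do the two starting points lie at the level that supplied the geometries? Counted from the complex of the two partners the barrier in electronic energy at B3LYP-D3(BJ)/def2-SVP in the gas phase is 10.0 kcal/mol higher than counted from the separated molecules. One caution: in a basis of this size each partner borrows the other's basis functions once the two are close, which lowers the complex and the transition state by a few kcal/mol against the separated molecules (basis-set superposition).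

The second question concerns the method alone, since the atoms stay where they are throughout the comparison. Keeping the structures of the saddle point and of the minima on both sides as B3LYP-D3(BJ)/def2-SVP gave them, the barrier in electronic energy above the separated molecules in the gas phase is 6.5 kcal/mol at B3LYP-D3(BJ)/def2-SVP, 12.9 kcal/mol at B3LYP/6-31G(d), 4.2 kcal/mol at PBE0-D3(BJ)/def2-SVP and 12.0 kcal/mol at ωB97M-V/def2-TZVP. Each of the other two levels on the same basis of comparison can also be read as a shift. For the first of these, going from B3LYP-D3(BJ)/def2-SVP to B3LYP/6-31G(d)//B3LYP-D3(BJ)/def2-SVP, in electronic energy in the gas phase, raises the barrier, counted from the separated molecules, by 6.4 kcal/mol. For the second, going from B3LYP-D3(BJ)/def2-SVP to PBE0-D3(BJ)/def2-SVP//B3LYP-D3(BJ)/def2-SVP, in electronic energy in the gas phase, lowers the barrier, counted from the separated molecules, by 2.3 kcal/mol.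

There remains the far end of the path, the ring with its ketone and its carbon-carbon double bond. The path closes with a reaction energy of -53.4 kcal/mol between the minima at the two ends of the path, in electronic energy at ωB97M-V/def2-TZVP//B3LYP-D3(BJ)/def2-SVP in the gas phase. The calculation also yields a reaction energy of -52.7 kcal/mol between the minima at the two ends of the path, in electronic energy at B3LYP-D3(BJ)/def2-SVP in the gas phase.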